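`C/[N:9]=[C:8](\C)[O:4][c:6]1cccc(C2CC2)c1>>C[N:9]([C:8](C)=[O:4])[c:6]1cccc(C2CC2)c1`

`COC(=O)c1ccc[c:6]([O:4]/[C:8](C)=[N:9]/C)c1>>COC(=O)c1ccc[c:6]([N:9](C)[C:8](C)=[O:4])c1`

As drawn, from left to right, either reaction is a Chapman rearrangement.

Common to the cyclopropyl member and the methoxycarbonyl member is the reacting unit. Each reactant is an aryl imidate: the ring carbon C6 carries O4, O4 is bonded to C8, and C8, which also bears a methyl group, is doubly bonded to N9, which carries another methyl group. In both reactions C6-N9 forms and C6-O4 breaks. O4-C8 rises to a double bond, and C8-N9 drops to a single bond.

The one group that is changed stands on the benzene ring. In the cyclopropyl member it is a cyclopropyl ring, joined through one of its carbons; in the methoxycarbonyl member it is a methyl ester, joined through its carbonyl carbon. In each case the group occupies the ring position meta to C6, and one ring carbon separates its point of attachment from C6. It therefore stands on no atom that gains or loses a bond, and on no neighbour of such an atom.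

Each product is a tertiary amide: N9 carries the substituted benzene ring through C6, its methyl group and C8, and C8 carries O4 as a carbonyl oxygen, along with its methyl group. The changed group remains meta to C6 in each product.

Either member's barrier starts from the reactant at its lowest located minimum; both kinds of energy rest on the geometries computed at B3LYP-D3(BJ)/def2-SVP, and the harmonic frequencies are computed there too; the barriers are given at B3LYP-D3(BJ)/def2-SVP, in the gas phase, all of them; which barrier is the lower is said only for gaps over 1.0 kcal/mol; for the free energies every molecule counts as an ideal gas at 1 atm and 298.15 K.

In electronic energy the calculation gives 41.2 kcal/mol for the cyclopropyl member and 40.0 kcal/mol for the methoxycarbonyl member; between the two lies a gap of 1.2 kcal/mol, the methoxycarbonyl member being the lower.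

The cyclopropyl member's barrier stands at 40.3 kcal/mol and the methoxycarbonyl member's at 39.2 kcal/mol in free energy; the methoxycarbonyl member's is the lower by 1.1 kcal/mol.

Going from electronic energy to free energy, the barrier of the cyclopropyl member moves by -0.9 kcal/mol, that of the methoxycarbonyl member by -0.8 kcal/mol: the gap (the methoxycarbonyl member's barrier less the cyclopropyl member's) goes from -1.2 kcal/mol to -1.1 kcal/mol and so moves by 0.1 kcal/mol.

Over 178 counted pairs, made of 132 reactions of this class, by size, the median move is 1.0 kcal/mol for a barrier and 0.5 kcal/mol for a gap, and eight gaps of ten move by 0.9 kcal/mol or less; of the 99 pairs whose gap is called in electronic energy, the order in free energy is the same in 79, the reverse in none and too close to call in 20; this pair is among those counted.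

With a further pair of the class in view, what the gap is in electronic energy serves as the estimate in free energy, and eight of ten stay within 0.9 kcal/mol of that; against a gap's 0.5 kcal/mol, a barrier's own median move is 1.0 kcal/mol: twice as much or more; the 0.9 kcal/mol comes from the spread of the gaps' moves and says nothing of the error of the harmonic treatment.

With 0.1 kcal/mol, the move of this pair's gap lies within the allowance of 0.9 kcal/mol; the methoxycarbonyl member has the lower barrier in electronic energy and in free energy alike: the order holds.

How often such an estimate holds was counted on some computed cases of the class; for further cases it may hold less often.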